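The bonds to be made and broken in `C[C:11]1=[CH:12][CH:8]=[C:13](c2ccoc2)[CH2:1][CH2:3]1.Cl[C:9]#[CH:10]>>C[c:11]1[cH:12][cH:8][c:13](-c2ccoc2)[cH:1][cH:3]1.Cl[CH:9]=[CH2:10]` are H1-C10 and H3-C9, which form, and H1-C1 and C3-H3, which break. As drawn, from left to right, this step is a transfer of two hydrogens from a cyclohexadiene to an alkyne, drawn as one step.

Two molecules stand on the left. The cyclohexadiene is a six-membered carbon ring with two double bonds, C11-C12 and C8-C13, joined through the single bond C12-C8. The other two ring atoms, C1 and C3, are methylene carbons bonded to each other, with C1 attached to C13 and C3 attached to C11. A methyl group sits on C11, and a furan ring sits on C13, bonded through a furan carbon that is not next to the oxygen. The alkyne is chloroethyne: C9 carries the chlorine, C10 carries one hydrogen, and a triple bond joins them.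

Two molecules stand on the right as well. The six ring carbons now make up a benzene ring, with the methyl group and the furan ring para to each other, and C1 and C3 each bear one hydrogen. The other product is vinyl chloride, in which C9-C10 is a double bond. C9 bears the chlorine and the former H3, while C10 bears the former H1 and the hydrogen it had in the alkyne.

H3 passes from C3, the ring carbon beside the methyl-bearing C11, to the chlorine-bearing C9. H1 passes from C1, the ring carbon beside the furan-bearing C13, to C10.

Both levels are run on one set of geometries, from B3LYP-D3(BJ)/def2-SVP; reaction energies are differences between the separate, relaxed molecules of the two sides; the comparison is of electronic energies in the gas phase. At M06-2X/def2-TZVP this step's reaction energy is -52.5 kcal/mol; at ωB97M-V/def2-TZVP it is -53.7 kcal/mol: a shift of -1.2 kcal/mol. For this class (46 counted steps), the shift has its median at -0.8 kcal/mol; -1.2 kcal/mol to -0.2 kcal/mol holds eight of ten; among those counted, this step lies at the lower end of that span. Given a further step of the class, the estimate of the reaction energy at ωB97M-V/def2-TZVP is the value at M06-2X/def2-TZVP less 0.8 kcal/mol, allowing 0.6 kcal/mol, that span's farthest reach from its median; that margin is on the change of level alone; the margin, 0.6 kcal/mol, is more than half of the median's 0.8 kcal/mol: the rule tells which way the reaction energy shifts rather than by how much. On this step: -52.5 kcal/mol less 0.8 kcal/mol gives -53.3 kcal/mol, against -53.7 kcal/mol at ωB97M-V/def2-TZVP; the two values lie 0.4 kcal/mol apart, inside the margin; taken over unchanged, the value at M06-2X/def2-TZVP would lie 1.2 kcal/mol from the one at ωB97M-V/def2-TZVP.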